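The bonds to look for in `[Cl:2][C:6][Cl:1].CC(C)(C1CC1)[C:7]#[CH:5]>>CC(C)(C1CC1)[C:7]1=[CH:5][C@@:6]1([Cl:2])[Cl:1]` are C6-C5 and C6-C7, two new bonds from one carbon to both ends of a triple bond. The step drawn here, read from left to right, is an addition of a singlet carbene to an alkyne (a cyclopropene forms). On the left stand two molecules. The carbene is a single carbon, C6, with two bonds in all, one to Cl1 and one to Cl2. The alkyne has C5 and C7 joined by a triple bond. C5 is the end of the chain and carries one hydrogen. C7 carries a carbon that bears two methyl groups and a cyclopropyl ring. On the right stands one molecule, the cyclopropene, and C5, C6 and C7 make its three-membered ring. No bond is drawn as gone: C5-C7 is a triple bond in the alkyne and a double bond in the ring. C6 has four bonds on this side, to Cl1, Cl2, C5 and C7, with both chlorines on the one ring carbon. The product holds two three-membered rings, the new one and the cyclopropyl ring, linked through the carbon with the two methyl groups. By reaction energy is meant the difference between the separate, relaxed molecules of the two sides; all energies are electronic energies in the gas phase; the geometries come from B3LYP-D3(BJ)/def2-SVP and stay the same at both levels. This step's reaction energy is -66.6 kcal/mol at B3LYP/def2-SVP and -73.8 kcal/mol at B3LYP-D3(BJ)/def2-SVP: a shift of -7.2 kcal/mol. Within the class, over 239 counted steps, the shift has its median at -4.7 kcal/mol; -7.8 kcal/mol to -3.3 kcal/mol holds eight of ten; this step is among those counted and lies inside that span. Given a further step of the class, take 4.7 kcal/mol off its reaction energy at B3LYP/def2-SVP to estimate the one at B3LYP-D3(BJ)/def2-SVP; the margin is 3.1 kcal/mol, as far as that span reaches from the median; it is the shift's spread that the margin measures: how near either level comes to the true value is another matter. For this step the rule yields -66.6 kcal/mol less 4.7 kcal/mol, that is -71.3 kcal/mol, where B3LYP-D3(BJ)/def2-SVP gives -73.8 kcal/mol, 2.5 kcal/mol away, inside the margin. With the geometries unchanged, a better level, ωB97M-V/def2-TZVP, gives this step a reaction energy of -67.3 kcal/mol.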